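Look first at what the forecaster had in front of it: the structures, the bonds that change, the level, the medium and the question asked. It had no number of the calculation, neither an energy nor a length. You get the same view, so here is the reaction as drawn: `c1cc(ccc1N)-c1cnc[c:7]([Cl:4])n1.Fc1cc[c:6]([O-:2])cc1>>c1nc[c:7]([O:2][c:6]2ccc(F)cc2)nc1-c1ccc(N)cc1.[Cl-:4]`.

Read it with me. In the substrate, Cl4 is bonded to C7, a carbon of a six-membered ring that holds two nitrogens, and one of those nitrogens is bonded to C7. In the 4-fluorophenoxide, O2 carries the negative charge and is bonded to C6. Across the arrow, C7-O2 forms and C7-Cl4 breaks, and chloride stands on the right as an anion. The drawing shows an attack by an anion at a halogen-bearing aromatic carbon.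

What would you make of that, with only these drawings? The forecaster reasoned that the ring nitrogen beside C7 should activate that carbon. It judged the phenoxide a weak nucleophile with its charge spread over its own ring. The forecaster reasoned that this charge would have to move onto the other ring, and it concluded that the barrier should stand well above that of a bare alkoxide. It also expected part of the binding between the two partners to be given up.

And the bonds at the transition state? The forecaster expected the carbon-oxygen bond to be substantially formed but long beside a normal aryl ether bond. It expected C7-Cl4 to be stretched, since chloride was thought to leave only once oxygen had largely bonded.

Now for the calculation. OrbMol v2 (a neural network potential) provided energies and geometries. Numbers mean gas-phase electronic energy, counted from the two partners' complex, unless said otherwise.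

How high is the climb? The step has a barrier of 10.2 kcal/mol; the blind forecast of 15.0 kcal/mol for the barrier lay 4.8 kcal/mol too high. And the energy of the whole step? The calculation reports a reaction energy of -25.8 kcal/mol, between the path's two minima, with the products together as one complex. The path began from a single initial conformer.

Now the two bonds themselves. Two lengths frame the question: C7-Cl4 measuring 1.74 Å at the start of the path and C7-O2 measuring 1.36 Å at the product end of the path. What does the saddle point look like between them? GFN2-xTB gave both the charges and the Wiberg bond orders. The computed structure there shows a C7-O2 bond order of 0.46 at the saddle, a C7-Cl4 bond order of 0.87 and a C6-O2 bond order of 1.19.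

What about the distances in that same picture? The new bond comes out with C7-O2 of length 1.80 Å in the transition structure; the forecast of 1.85 Å for C7-O2 turned out 0.05 Å too long. Turn to the bond to chlorine, and you read C7-Cl4 measuring 1.80 Å in the transition state; the guess of 2.10 Å for C7-Cl4 turned out 0.30 Å too long. The potential imitates ωB97M-V in def2-TZVPD. A correction fitted to DFT on like steps lowered the energy of the saddle point by three tenths of a kcal/mol.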